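Notes to self on this step. The bonds to make in `CC(=O)[CH:4]=[N+:2]=[N-:7].COC(OC)/[CH:6]=[CH:8]/C>>COC(OC)[C@H:6]1[N:7]=[N:2][C@H:4](C(C)=O)[C@@H:8]1C` are C4-C8 and N7-C6: C4-C8 forms and N7-C6 forms. On the drawing, C4-N2 drops to a single bond and C8-C6 drops to a single bond.

The diazo compound is `CC(=O)[CH:4]=[N+:2]=[N-:7]`. C4 is the carbon end of the chain C4, N2, N7. It carries one hydrogen and an acetyl group, N2 is the middle nitrogen and N7 the terminal one. The alkene is `COC(OC)/[CH:6]=[CH:8]/C`, with C6 and C8 as the two carbons of its double bond. C6 bears the dimethoxymethyl group, C8 bears a methyl group, and the two groups are drawn trans across the double bond.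

The product is `COC(OC)[C@H:6]1[N:7]=[N:2][C@H:4](C(C)=O)[C@@H:8]1C`. A five-membered ring runs through C6, N7, N2, C4 and C8. Each ring carbon keeps its group: the dimethoxymethyl group on C6, the methyl group on C8, the acetyl group on C4. N2 and N7 are drawn with a double bond between them on both sides of the arrow. C4, C6 and C8 are drawn as stereocentres. Reading the new connections off the ring, the carbon with the acetyl group joins the carbon with the methyl group, and the terminal nitrogen joins the carbon with the dimethoxymethyl group.

The step drawn here, read from left to right, is a 1,3-dipolar cycloaddition of a diazo compound to an alkene.

Conventions for what comes: here the level is B3LYP-D3(BJ)/def2-SVP in the gas phase, energies are told in electronic energy and a barrier is measured from the complex of the two partners, save where something else is named. Also, bond orders are Wiberg bond orders in the IAO basis. The path runs in one stage.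

On the way, look at the distances and bond orders of C4-C8 and N7-C6. At 27% of the stretch of the path in which the bonds change, the electronic energy at B3LYP-D3(BJ)/def2-SVP in the gas phase is 19.7 kcal/mol above the complex of the two partners, with C4-C8 at 2.39 Å (bond order 0.19), N7-C6 at 2.33 Å (0.18).

Where does the transition state lie? The transition state comes at 42% of the stretch of the path in which the bonds change.

How high is the barrier? The calculation gives a barrier of 22.3 kcal/mol in electronic energy above the complex of the two partners at B3LYP-D3(BJ)/def2-SVP in the gas phase. Beside it stands a barrier of 24.2 kcal/mol in electronic energy above the complex of the two partners at ωB97M-V/def2-TZVP//B3LYP-D3(BJ)/def2-SVP in the gas phase.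

At the transition state the reacting atoms form a ring of five atoms, and the carbonyl group on C4 is s-trans: its oxygen lies on the side of its bond to C4 away from the double bond C4-N2.

How far have the two forming bonds come at that point? At the transition state the two forming bonds stand, on average, at 37% of their change in bond order; under 40% counts as early and over 60% as late, so it is early; the per cent of the stretch measures something else, the place on the way.

Now C4 and C8 again, with N7 and C6. At 49% of the stretch of the path in which the bonds change, the electronic energy at B3LYP-D3(BJ)/def2-SVP in the gas phase is 21.7 kcal/mol above the complex of the two partners, with C4-C8 at 2.14 Å (bond order 0.46), N7-C6 at 2.12 Å (0.43). At 49% of that stretch the path is not yet at its end: the energy there lies 39.2 kcal/mol above the minimum at the product end of the path. For the whole step the calculation has a -17.5 kcal/mol reaction energy in electronic energy between the minima at the two ends of the path at B3LYP-D3(BJ)/def2-SVP in the gas phase. B3LYP-D3(BJ)/def2-SVP puts this step's reaction energy too high: on the same geometries ωB97M-V/def2-TZVP gives -25.9 kcal/mol.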